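Question: for the step `C[C:6]#[N+:5][C-:3](C)[C:1](C)=[O:2]>>C[c:6]1[n:5][c:3](C)[c:1](C)[o:2]1`, how high is the barrier, and what does a change of the level of theory do to that number?

Answer: C6-O2 is the one bond that has to be made, and it closes the ring. No bond is drawn as lost outright: C1-O2 drops to a single bond, C3-C1 gains double-bond character, and C6-N5, drawn triple on the left, ends as a bond of the ring. The left side is an open chain with a formal plus on N5 and a formal minus on C3. The right side is a five-membered ring of C6, N5, C3, C1 and O2, and the three methyl groups stay on C6, C3 and C1. As drawn, from left to right, this step is a ring closure of a C-acyl nitrile ylide to an oxazole.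

The saddle point and the minima on both sides were optimised at B3LYP-D3(BJ)/def2-SVP, and every other level is a single point on those structures. Two questions are open. What does going to each other level do to the barrier? And what is the barrier at each of them? Energies are given in electronic energy at B3LYP-D3(BJ)/def2-SVP in the gas phase, unless something else is named, and a barrier is counted from the reactant at its lowest located minimum.

Start with a change of basis set: going from B3LYP-D3(BJ)/def2-SVP to B3LYP/6-31G(d)//B3LYP-D3(BJ)/def2-SVP, in electronic energy in the gas phase, moves the barrier, counted from the reactant at its lowest located minimum, by 0.0 kcal/mol, which counts as about the same (this shift includes the effect of dropping the dispersion correction). Next comes the dispersion term: at B3LYP-D3(BJ)/def2-SVP, in electronic energy, the D3(BJ) dispersion term moves the barrier, counted from the reactant at its lowest located minimum, by 0.5 kcal/mol, which counts as about the same. Now another functional on the same basis set: going from B3LYP-D3(BJ)/def2-SVP to PBE0-D3(BJ)/def2-SVP//B3LYP-D3(BJ)/def2-SVP, in electronic energy in the gas phase, moves the barrier, counted from the reactant at its lowest located minimum, by 0.2 kcal/mol, which counts as about the same. A level that differs in both functional and basis set is the next case: going from B3LYP-D3(BJ)/def2-SVP to M06-2X/def2-TZVP//B3LYP-D3(BJ)/def2-SVP, in electronic energy in the gas phase, raises the barrier, counted from the reactant at its lowest located minimum, by 1.1 kcal/mol. The remaining level also differs in both: going from B3LYP-D3(BJ)/def2-SVP to ωB97X-D/6-311+G(d,p)//B3LYP-D3(BJ)/def2-SVP, in electronic energy in the gas phase, moves the barrier, counted from the reactant at its lowest located minimum, by 0.2 kcal/mol, which counts as about the same.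

Now the barriers themselves, in the same order. To close the ring, the ylide has to pass a 2.1 kcal/mol barrier in electronic energy above the reactant at its lowest located minimum at B3LYP-D3(BJ)/def2-SVP in the gas phase. The change of basis set leaves a 2.1 kcal/mol barrier in electronic energy above the reactant at its lowest located minimum at B3LYP/6-31G(d)//B3LYP-D3(BJ)/def2-SVP in the gas phase. With the dispersion term taken out, the calculation has a 2.6 kcal/mol barrier in electronic energy above the reactant at its lowest located minimum at B3LYP/def2-SVP//B3LYP-D3(BJ)/def2-SVP in the gas phase. The next entry is a 1.9 kcal/mol barrier in electronic energy above the reactant at its lowest located minimum at PBE0-D3(BJ)/def2-SVP//B3LYP-D3(BJ)/def2-SVP in the gas phase. After it stands a 3.2 kcal/mol barrier in electronic energy above the reactant at its lowest located minimum at M06-2X/def2-TZVP//B3LYP-D3(BJ)/def2-SVP in the gas phase. The step closes this series with a 2.3 kcal/mol barrier in electronic energy above the reactant at its lowest located minimum at ωB97X-D/6-311+G(d,p)//B3LYP-D3(BJ)/def2-SVP in the gas phase.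

Where does the oxazole lie relative to the ylide? The closed ring comes out with a reaction energy of -44.0 kcal/mol in electronic energy between the separate, relaxed molecules of the two sides at B3LYP-D3(BJ)/def2-SVP in the gas phase. For the change of basis set there is a reaction energy of -45.8 kcal/mol in electronic energy between the separate, relaxed molecules of the two sides at B3LYP/6-31G(d)//B3LYP-D3(BJ)/def2-SVP in the gas phase. With the dispersion term taken out, the step has a reaction energy of -44.1 kcal/mol in electronic energy between the separate, relaxed molecules of the two sides at B3LYP/def2-SVP//B3LYP-D3(BJ)/def2-SVP in the gas phase. The next entry is a reaction energy of -50.3 kcal/mol in electronic energy between the separate, relaxed molecules of the two sides at PBE0-D3(BJ)/def2-SVP//B3LYP-D3(BJ)/def2-SVP in the gas phase. After it stands a reaction energy of -50.8 kcal/mol in electronic energy between the separate, relaxed molecules of the two sides at M06-2X/def2-TZVP//B3LYP-D3(BJ)/def2-SVP in the gas phase. The series closes with a reaction energy of -48.9 kcal/mol in electronic energy between the separate, relaxed molecules of the two sides at ωB97X-D/6-311+G(d,p)//B3LYP-D3(BJ)/def2-SVP in the gas phase.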